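What has to happen to the bonds in `C[C:8](C[N:9](C)[CH:6]=O)=[CH2:2]>>C[C:8]1([CH2:2][CH:6]=O)C[N:9]1C`?

C6-C2 and N9-C8 have to form, and N9-C6 has to break. The steps classed with this one are steps that start from one molecule, taken from two public data sets and computed anew; they share one pattern of bonds with it: a carbon-carbon bond forms, a carbon-nitrogen bond forms, a carbon-nitrogen bond breaks and a carbon-carbon double bond becomes a single bond. Of a structure only the changing bonds, and which of them have an atom in common, decide on membership; 10 non-hydrogen atoms is the largest member's size.

Start with the reactant, a tertiary formamide with an alkene in one of the substituents on its nitrogen. N9 carries a methyl group, the formyl carbon C6 and a methylene group that links it to C8. C6 bears one hydrogen and a doubly bonded oxygen. C8 is the inner carbon of the alkene: it carries a methyl group and the methylene link to N9, and its double bond runs to C2, the terminal carbon with two hydrogens. In this step the formyl carbon C6 exchanges N9 for C2 as its partner, N9 takes C8 as a new neighbour, and C8-C2 drops to a single bond. At the saddle point, C6, C2, C8 and N9 stand in a ring of four atoms. The product is an aziridine: its new three-membered ring holds N9, C8 and the linking methylene carbon. C8 now bears C2, and C2 bears C6 as an aldehyde carbon.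

Measured from the minimum at the reactant end of the path, the two barriers share one level, B3LYP-D3(BJ)/def2-SVP in the gas phase, which also gave geometries and harmonic frequencies; in this class one molecule passes through the saddle point. At absolute zero the vibrations still hold energy, the zero-point energy; its change up to the saddle point corrects the electronic barrier. This step's barrier goes from 68.4 kcal/mol in electronic energy to 66.7 kcal/mol with zero-point energy: by -1.7 kcal/mol. Counted over 180 of the class's steps, the correction has a median of -2.0 kcal/mol; the middle four fifths reach from -3.8 kcal/mol to -1.2 kcal/mol; the step told here lies inside that range. For a further step of the class: its electronic barrier less 2.0 kcal/mol, margin 1.8 kcal/mol: enough in at least four of five counted steps. Applied here the rule yields 66.4 kcal/mol, the calculation 66.7 kcal/mol; that leaves 0.3 kcal/mol, which is inside the margin.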